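`C[CH3:8].[H]/[N:6]=[N+:3](\[C@@H](C)N)[C-:9]=C`

As drawn, a methyl group sits next to C8 of ethane, and a carbon bearing a methyl group, an amino group and one hydrogen sits on N3 of the second molecule: `C[CH3:8].[H]/[N:6]=[N+:3](\[C@@H](C)N)[C-:9]=C>>C=[C:9]([N:3](C(C)N)[NH2:6])[CH2:8]C`. A carbon-carbon bond forms, a hydrogen-nitrogen bond forms, a carbon-hydrogen bond breaks and a nitrogen-nitrogen double bond becomes a single bond: this step and the other members of its class, steps that start from two molecules, taken from a public data set and computed anew, share this pattern of bonds. In the steps of one class the same bonds change and the same ones share an atom; the members have at most 9 non-hydrogen atoms. C8 carries three hydrogens, H8 among them. In the second molecule, N3 carries the formal positive charge and is also bonded to N6 and C9. N6 is a terminal nitrogen with one hydrogen, double-bonded to N3. C9 carries the formal negative charge and a double bond to a methylene end. Two bonds form, C8-C9 and N6-H8, and one breaks, C8-H8. N3-N6 drops to a single bond. At the saddle point, the reacting atoms C8, H8, N6, N3 and C9 make up a ring of five atoms. The product holds no formal charge: C9 bears the new ethyl group beside its methylene end and N3, and N6 bears two hydrogens, the former H8 among them. The two barriers are taken from the separated molecules; one level serves throughout, B3LYP-D3(BJ)/def2-SVP in the gas phase, for geometries and harmonic frequencies too; in this class two molecules meet at the saddle point. Vibrations keep half a quantum each even at absolute zero: the zero-point energy; its change on the way to the saddle point goes into the barrier. This step's barrier: 25.8 kcal/mol in electronic energy, 24.2 kcal/mol with zero-point energy; the correction is -1.6 kcal/mol. Four in five of 36 counted steps of the class show a correction from -2.0 kcal/mol to -0.4 kcal/mol, median -1.1 kcal/mol; this step's correction lies inside that range. To estimate a further step of this class, take 1.1 kcal/mol off its electronic barrier and expect to be within 0.9 kcal/mol, as for at least four in five counted steps. Tried on this step: 25.8 kcal/mol with 1.1 kcal/mol taken off comes to 24.7 kcal/mol; the calculation gives 24.2 kcal/mol: 0.5 kcal/mol off, inside the margin.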